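Question: what barrier does the calculation give for the step `C[C@H]1[C@H](C=O)[C@@H:7]2[C:9](=O)[O:1][C@H:8]1[CH:3]=[CH:6]2>>O=[C:9]=[O:1].C[C@H]1[C@H](C=O)[CH:7]=[CH:6][CH:3]=[CH:8]1`, and what does its class allow for a next step computed alike? C7 bears a hydrogen, the carbonyl carbon C9, the alkene carbon C6 and the ring carbon that carries the formyl group; C8 bears a hydrogen, the ester oxygen O1, the alkene carbon C3 and the ring carbon that carries the methyl group. As drawn, from left to right, this step is a retro-Diels-Alder loss of carbon dioxide from the bicyclic adduct of a 2-pyrone and an alkene. In `C[C@H]1[C@H](C=O)[C@H:7]2[CH:6]=[CH:3][C@@H:8]1[O:1][C:9]2=O`, C7 and C8 are the bridgeheads, linked by three bridges: C9 with O1, C6 with C3, and the two carbons that carry the formyl and methyl groups. C7-C9 breaks and C8-O1 breaks, and C9 and O1 leave as `O=[C:9]=[O:1]`, where O1-C9 rises to a double bond and C9 now bears two double-bonded oxygens. C6-C3 drops to a single bond, C7-C6 rises to a double bond and C3-C8 rises to a double bond. The remaining molecule `C[C@@H]1[CH:8]=[CH:3][CH:6]=[CH:7][C@H]1C=O` is a six-membered carbon ring with two double bonds. C7 and C8 are now alkene carbons, and C6 and C3 are the inner carbons of the diene. Gas phase, electronic energies, barriers from the reactant at its lowest located minimum; the geometries come from B3LYP-D3(BJ)/def2-SVP. At B3LYP/def2-SVP this step's barrier is 31.8 kcal/mol, at B3LYP-D3(BJ)/def2-SVP 31.4 kcal/mol: a move by -0.4 kcal/mol. Over 244 steps of the class, computed alike, that change has a median of -0.3 kcal/mol; its middle eight tenths run from -0.7 kcal/mol to +0.2 kcal/mol: this step lies inside that span. In the median the class hardly moves, by -0.3 kcal/mol: what matters is the allowance; for a next step computed alike expect the barrier at B3LYP-D3(BJ)/def2-SVP within 0.5 kcal/mol of its barrier at B3LYP/def2-SVP plus the class's median: of the steps counted, eight of ten or more bear that out. If nothing is added, this step's barrier at B3LYP/def2-SVP is 0.4 kcal/mol off the one at B3LYP-D3(BJ)/def2-SVP; with the median added the sum reads 31.5 kcal/mol and misses by 0.1 kcal/mol: within the allowance. The 244 steps counted do not include this step.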